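Look at the reactant with me, `C1CCN([CH2:2]/[CH:3]=[CH:1]\[CH:6]=[CH2:4])C1`, and read off what sits where. C2 is a saturated carbon bonded to the nitrogen of a pyrrolidine ring, and it carries H2. On its other side C2 is joined to C3, and from there a chain of four carbon atoms runs on: C3, C1, C6 and the terminal methylene C4. As drawn, C3-C1 and C6-C4 are double bonds, and C1-C6 is the single bond between them.

Now look at the product, `C1CCN(/[CH:2]=[CH:3]\[CH:1]=[CH:6]/[CH3:4])C1`. Where has H2 gone? It sits on C4, which has turned into a methyl group. So H2-C2 breaks and H2-C4 forms. What happens to the chain between them? C2-C3 rises to a double bond and C1-C6 rises to a double bond. C3-C1 drops to a single bond, and C6-C4 drops to a single bond. The nitrogen now stands directly on a double-bonded carbon, C2. The pyrrolidine ring itself keeps all its bonds.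

That is the step. How high is its saddle point, and what do you have to say along with the number for it to mean anything? You need a convention, and ours is this: barriers are counted from the reactant at its lowest located minimum; unless something else is named they are given in electronic energy, in the gas phase, at ωB97M-V/def2-TZVP//B3LYP-D3(BJ)/def2-SVP.

With that fixed, the hydrogen shift comes out with a barrier of 37.9 kcal/mol in electronic energy above the reactant at its lowest located minimum at ωB97M-V/def2-TZVP//B3LYP-D3(BJ)/def2-SVP in the gas phase.

From where did we count? There is one molecule here, yet it has a second starting point that you can choose. Follow the path back from the saddle point to where it ends, and from that place the same saddle point shows a barrier of 35.7 kcal/mol in electronic energy above the minimum at the reactant end of the path at ωB97M-V/def2-TZVP//B3LYP-D3(BJ)/def2-SVP in the gas phase.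

Next question: what does the number become when the geometries stay as they are and only the level of the energy is exchanged? Set side by side, the barrier in electronic energy above the reactant at its lowest located minimum in the gas phase, always with the saddle point and the minima on both sides as optimised at B3LYP-D3(BJ)/def2-SVP, comes to 31.6 kcal/mol at B3LYP-D3(BJ)/def2-SVP, 37.8 kcal/mol at B3LYP/6-31G(d), 29.3 kcal/mol at PBE0-D3(BJ)/def2-SVP, 32.6 kcal/mol at PBE0-D3(BJ)/def2-TZVP and 37.9 kcal/mol at ωB97M-V/def2-TZVP.

You can also read two of these against the geometry's own level. On one side, going from B3LYP-D3(BJ)/def2-SVP to B3LYP/6-31G(d)//B3LYP-D3(BJ)/def2-SVP, in electronic energy in the gas phase, raises the barrier, counted from the reactant at its lowest located minimum, by 6.2 kcal/mol. On the other side, going from B3LYP-D3(BJ)/def2-SVP to PBE0-D3(BJ)/def2-SVP//B3LYP-D3(BJ)/def2-SVP, in electronic energy in the gas phase, lowers the barrier, counted from the reactant at its lowest located minimum, by 2.3 kcal/mol.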